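Start with what the forecaster had on the desk: the structures, the bonds that change, the level and the medium. It had no energy, no length and no bond order from the calculation. Take the same seat. Here is the step: `CC(C)(C)/[C:7](=[N:4]\C)[C:1](C)=[N+:2]=[N-:5]>>CC(C)(C)[c:7]1[n:4](C)[n:5][n:2][c:1]1C`. The step drawn here, read from left to right, is a ring closure of an alpha-diazoimine to a 1,2,3-triazole.

What can you read off the drawing? Go through the left side atom by atom. C7 carries the tert-butyl group, is bonded to C1 and is joined by a double bond to N4. N4 carries a methyl group. C1 carries a methyl group too and holds the diazo group, with N2 in the middle and N5 at its end. The one bond drawn as new is N4-N5, and it joins the two ends of this chain. Count the atoms of the ring in the product and you reach five.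

How would you reason from there? The forecaster pictured the lone pair of N4 attacking N5. The forecaster judged that the arrangement drawn would put that lone pair on the side of C1 and that no isomerization would be needed. It reasoned that turning a diazo group and an imine into a triazole ring should release a great deal of energy. It reasoned that a closure with so large a driving force should have a transition state resembling the reactant, with the forming bond still long. The forecaster thought N5 electrophilic enough that the attack would need little activation. The forecaster argued that the chain was already planar and conjugated and that little distortion would be needed to reach the ring. Pushing the tert-butyl group toward the methyl group on N4 should add a little to the barrier, and the methyl group on C1 should make the end of the diazo group slightly less electrophilic. The forecaster concluded that the transition state would be early and put a figure on the barrier and on the N4-N5 distance.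

Now turn to the calculation. Is there a real transition state to talk about? The optimised structure has a single imaginary frequency of 201i cm-1.

How high is the climb? Energies are given in free energy (harmonic, 1 M) at M06-2X/def2-TZVP//B3LYP-D3(BJ)/def2-SVP in the gas phase, unless something else is named, and a barrier is counted from the minimum at the reactant end of the path. For this closure you get a barrier of 7.3 kcal/mol in free energy (harmonic, 1 M) above the minimum at the reactant end of the path at M06-2X/def2-TZVP//B3LYP-D3(BJ)/def2-SVP in the gas phase. The blind forecast of 12.0 kcal/mol for the barrier in free energy (harmonic, 1 M) above the minimum at the reactant end of the path at M06-2X/def2-TZVP//B3LYP-D3(BJ)/def2-SVP in the gas phase came out 4.7 kcal/mol too high. The other energy to note is a reaction energy in free energy (harmonic, 1 M) between the minima at the two ends of the path at M06-2X/def2-TZVP//B3LYP-D3(BJ)/def2-SVP in the gas phase that comes to -34.3 kcal/mol.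

Next, the geometry. How far apart are the two nitrogens as the ring closes? The computed structure has N4-N5 at 2.48 Å at the transition state. The forecast of 2.10 Å for N4-N5 came out 0.38 Å too short. In the triazole you find N4-N5 at 1.35 Å at the product end of the path.

What about the bonding? Bond orders are Wiberg bond orders in the IAO basis and charges are IAO charges, at B3LYP-D3(BJ)/def2-SVP. The new ring bond appears as N4-N5 with a bond order of 0.18 at the transition state. N4-N5 has covered 10% of the way to its product bond order. Along the chain you see C7-C1 with a bond order of 1.07, N4-C7 with a bond order of 1.79 and N2-N5 with a bond order of 2.27.

And the look of the transition state? The blind forecast that the transition state would be early holds: the transition state is early.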